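Bonds to make and break, on the labelled scheme `C[SiH:4](C)[CH2:6]/[CH:2]=[CH:3]/c1cc(F)cc(F)c1>>C[SiH:4](C)[C@H:3](c1cc(F)cc(F)c1)[CH:2]=[CH2:6]`: Si4-C3 forms, Si4-C6 breaks. The step drawn here, read from left to right, is a 1,3-silyl shift of an allylsilane.

Start with the reactant as drawn. It has an open chain of three carbons, C6, C2 and C3, with a double bond between C2 and C3, drawn trans. C6 is the methylene end: it holds two hydrogens, C2 and Si4. C2 holds one hydrogen. C3 holds one hydrogen and the aryl group, a benzene ring whose two fluorine atoms both stand meta to the ring carbon joined to C3. Si4 holds two methyl groups and one hydrogen, and its fourth bond goes to C6. So the silicon and the aryl group stand at opposite ends of the three-carbon chain.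

The two changes at silicon come with two changes in the chain. C6-C2 rises to a double bond and C2-C3 drops to a single bond. Nothing else on the drawing changes: the methyl groups and the hydrogen stay on Si4, the aryl group stays on C3, and every hydrogen of the chain stays on its carbon. Neither side carries a formal charge, and the two molecules are isomers.

The product has a terminal vinyl group, made of C2 and the methylene end C6, and C3 now bears Si4, the aryl group, its hydrogen and C2: four different substituents, drawn with one defined configuration.

Gas phase, electronic energies, barriers from the reactant at its lowest located minimum; the geometries come from B3LYP-D3(BJ)/def2-SVP. The barrier of this step: 45.5 kcal/mol at M06-2X/def2-TZVP; 47.1 kcal/mol at ωB97M-V/def2-TZVP; the move, +1.6 kcal/mol. For that change the class's median is +1.5 kcal/mol over 138 steps computed alike; eight of ten lie between +1.1 kcal/mol and +2.0 kcal/mol; this step lies inside that span. In eight of ten or more of these steps the class's median, added to the barrier at M06-2X/def2-TZVP, gave the barrier at ωB97M-V/def2-TZVP to within 0.5 kcal/mol: on a next step of the class computed alike allow for that much. For this step too the sum came within the allowance: 47.0 kcal/mol, 0.1 kcal/mol from its barrier at ωB97M-V/def2-TZVP; without the median added the miss is 1.6 kcal/mol; this step is one of the 138 steps counted.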